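`COCC[S:1]C.C/C=C/[CH2:9][Br:4]`

Note to self: reread this before quoting any barrier. Start with the drawn structures. S1 in `COCCSC` carries two carbon groups: a methyl group and a two-carbon chain that ends in a methoxy group. C9 in `C/C=C/[CH2:9][Br:4]` is a methylene carbon. It carries Br4, and on its other side it is joined to a carbon-carbon double bond whose far end bears a methyl group.

The reaction as drawn: `COCC[S:1]C.C/C=C/[CH2:9][Br:4]>>C/C=C/[CH2:9][S@@+:1](C)CCOC.[Br-:4]`.

As drawn, from left to right, this step is a bimolecular alkylation of a sulfide by an alkyl halide to a sulfonium salt.

Reading the two sides against each other, S1-C9 forms and C9-Br4 breaks. The sulfur ends up with three carbon groups and a formal positive charge, and the bromine ends up as an anion.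

How high is the barrier of this step? And what does "the barrier" mean, when one saddle point can carry several numbers, all correct? How far apart do the kinds of energy put it, how far the levels, how far the media? Where does the step end up?

One convention for everything that follows: barriers are counted from the separated molecules; unless something else is named they are given in electronic energy, in a conductor-like polarizable continuum model of acetonitrile, at ωB97M-V/def2-TZVP//B3LYP-D3(BJ)/ma-def2-SVP (with p functions on hydrogen); the geometries were optimised in that medium too. The calculation gives a barrier of 12.0 kcal/mol in electronic energy above the separated molecules at ωB97M-V/def2-TZVP//B3LYP-D3(BJ)/ma-def2-SVP (with p functions on hydrogen) in a conductor-like polarizable continuum model of acetonitrile. That figure is my starting point for the rest of these notes.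

Now the kinds of energy, one at a time, beginning from that bare electronic energy. Including zero-point energy leaves a barrier of 12.2 kcal/mol in electronic energy with zero-point energy above the separated molecules at ωB97M-V/def2-TZVP//B3LYP-D3(BJ)/ma-def2-SVP (with p functions on hydrogen) in a conductor-like polarizable continuum model of acetonitrile. Enthalpy is the next kind, and there the saddle point has a barrier of 12.5 kcal/mol in enthalpy above the separated molecules at ωB97M-V/def2-TZVP//B3LYP-D3(BJ)/ma-def2-SVP (with p functions on hydrogen) in a conductor-like polarizable continuum model of acetonitrile. Free energy comes after that, with a barrier of 22.9 kcal/mol in free energy (harmonic, 1 atm) above the separated molecules at ωB97M-V/def2-TZVP//B3LYP-D3(BJ)/ma-def2-SVP (with p functions on hydrogen) in a conductor-like polarizable continuum model of acetonitrile. Written as a shift, going from electronic energy to free energy (harmonic, 1 atm) at B3LYP-D3(BJ)/ma-def2-SVP (with p functions on hydrogen) in a conductor-like polarizable continuum model of acetonitrile raises the barrier, counted from the separated molecules, by 10.9 kcal/mol. The treatment of low modes is the next choice, and it gives a barrier of 24.7 kcal/mol in free energy (low modes after Grimme, 1 atm) above the separated molecules at ωB97M-V/def2-TZVP//B3LYP-D3(BJ)/ma-def2-SVP (with p functions on hydrogen) in a conductor-like polarizable continuum model of acetonitrile.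

The standard state of a dissolved species is the concentration or pressure at which that species is taken to be present when its free energy is quoted. Changing the standard state brings me to a barrier of 21.0 kcal/mol in free energy (harmonic, 1 M) above the separated molecules at ωB97M-V/def2-TZVP//B3LYP-D3(BJ)/ma-def2-SVP (with p functions on hydrogen) in a conductor-like polarizable continuum model of acetonitrile. Keeping that standard state and returning to the low-mode treatment brings me to a barrier of 22.8 kcal/mol in free energy (low modes after Grimme, 1 M) above the separated molecules at ωB97M-V/def2-TZVP//B3LYP-D3(BJ)/ma-def2-SVP (with p functions on hydrogen) in a conductor-like polarizable continuum model of acetonitrile.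

Next I change the level of theory and keep the structures. The barrier in electronic energy above the separated molecules in a conductor-like polarizable continuum model of acetonitrile, always with the saddle point and the minima on both sides as optimised at B3LYP-D3(BJ)/ma-def2-SVP (with p functions on hydrogen), comes to 3.1 kcal/mol at B3LYP-D3(BJ)/ma-def2-SVP (with p functions on hydrogen), 8.5 kcal/mol at PBE0-D3(BJ)/def2-TZVP, 11.6 kcal/mol at ωB97X-D/def2-TZVP and 12.0 kcal/mol at ωB97M-V/def2-TZVP.

Last, the medium, with three of them on my list. First, going from the gas phase to a conductor-like polarizable continuum model of dichloromethane at B3LYP-D3(BJ)/ma-def2-SVP (with p functions on hydrogen), both on the geometries optimised in a conductor-like polarizable continuum model of acetonitrile, in electronic energy, lowers the barrier, counted from the separated molecules, by 8.7 kcal/mol. Second, going from the gas phase to a conductor-like polarizable continuum model of acetonitrile at B3LYP-D3(BJ)/ma-def2-SVP (with p functions on hydrogen), both on the geometries optimised in a conductor-like polarizable continuum model of acetonitrile, in electronic energy, lowers the barrier, counted from the separated molecules, by 10.0 kcal/mol. Third, going from the gas phase to a conductor-like polarizable continuum model of water at B3LYP-D3(BJ)/ma-def2-SVP (with p functions on hydrogen), both on the geometries optimised in a conductor-like polarizable continuum model of acetonitrile, in electronic energy, lowers the barrier, counted from the separated molecules, by 10.3 kcal/mol.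

Now the far end of the path, where the sulfur salt and the bromide stand. The step shows a reaction energy in electronic energy between the minima at the two ends of the path at B3LYP-D3(BJ)/ma-def2-SVP (with p functions on hydrogen) in a conductor-like polarizable continuum model of acetonitrile that comes to -11.7 kcal/mol. The path shows a reaction energy in electronic energy between the minima at the two ends of the path at ωB97M-V/def2-TZVP//B3LYP-D3(BJ)/ma-def2-SVP (with p functions on hydrogen) in a conductor-like polarizable continuum model of acetonitrile that comes to -12.0 kcal/mol.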